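Student: How far along its path does the saddle point of this ring opening lie, and does that go with the others of its kind?

Tutor: Let us begin at the reactant end of the path, before any bond has started to change. The step runs `C[C@H:8]1[CH2:9][CH:5]=[N:4]1>>C/[CH:8]=[N:4]\[CH:5]=[CH2:9]`. On the left stands `C[C@H:8]1[CH2:9][CH:5]=[N:4]1`, a ring of four atoms: three carbons and one nitrogen. Walk around it by the labels. N4 is joined to C5 by a double bond, C5 is joined to the methylene carbon C9, C9 is joined to C8, and C8 closes the ring back to N4 by a single bond. On the right stands `[CH2:9]=[CH:5]/[N:4]=[CH:8]\C`, which has no ring at all: it is an open chain that runs through C9, C5, N4 and C8 and ends in a methyl group.

The step drawn here, read from left to right, is a four-electron ring opening of a 1-azetine.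

Now compare the two sides, bond by bond. Of the four ring bonds, exactly one is lost: C9-C8 breaks, and that is what opens the ring. No new connection appears between atoms that were apart in the reactant. The other three ring bonds stay in place and change their order. C9-C5, single on the left, rises to a double bond. N4-C8, also single on the left, rises to a double bond. C5-N4, double on the left, drops to a single bond. The one double bond of the reactant has given way to two double bonds, and these are linked through the single bond C5-N4.

What does the step carry at these atoms? C8, one end of the breaking bond, bears a methyl group and one hydrogen, and as drawn it is a stereocentre. C9, the other end, bears two hydrogens and no other group. C5 bears one hydrogen, and N4 bears no hydrogen at all. On the right, C8 still has its methyl group and its hydrogen, but it is no longer a stereocentre, and C9 is a methylene end. That methyl group is the one substituent in the molecule. Both structures hold the same atoms, and neither carries a formal charge.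

A bond's progress is the share made of its change in Wiberg bond order from end to end of the path; the energies, electronic, in the gas phase, at B3LYP-D3(BJ)/def2-SVP, count from the minimum at the reactant end of the path. The step has a barrier of 37.5 kcal/mol and a reaction energy of -6.9 kcal/mol. The saddle point in numbers: C9-C8 2.16 Å (bond order 0.55). At the saddle point the breaking bond has come 46% of its way; its class, 284 steps computed alike, has a median of 46%, with eight of ten from 44% to 50%: this step lies inside that span. Of these steps the half with a reaction energy of -6.2 kcal/mol or under has its saddle points at a median of 45%, the other half at 47%: in this class the bonds have come less far at the saddle points of the more downhill steps; this step is of the more downhill half. The 87 classes computed alike, cut in three by their median reaction energies: in the most downhill third (-107.9 kcal/mol to -31.5 kcal/mol) the classes' saddle points lie at a median of 27%, in the middle third at 39%, in the third at the uphill end (-9.5 kcal/mol to +39.7 kcal/mol) at 51%; this step's class, at -6.2 kcal/mol, is of the last third; for related steps textbooks know this direction, the more downhill the earlier the saddle point, as the Hammond postulate.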